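Molecule A, `Cc1ccc(N2CC[CH2:2][N:7]([C:6]([c:1]3c4ccccc4n(C)[cH:3]3)=[O:4])[CH2:5]C2)nn1`, begins at a methyl group on a pyridazine ring, crosses from that ring into a diazepane ring, and reaches N7, which carries the carbonyl carbon C6 with its oxygen O4; C6 is attached on its other side to C1 of an indole whose ring nitrogen bears a methyl group. Molecule B, `C/C(S)=N/C[C@H]1CN(c2ccc(N3C[CH2:9][N:11]([C:12](=[O:8])/[CH:10]=C/c4ccc([N+](=O)[O-])o4)[CH2:13]C3)c(F)c2)C(=O)O1`, begins at a carbon bearing a methyl group and a sulfur atom, passes through a methylene link to an oxazolidinone ring, continues through a fluorinated benzene ring into a piperazine ring, and reaches N11, which carries the carbonyl carbon C12 with its oxygen O8; C12 leads on to the alkene carbon C10 and a nitrofuran ring. In each the step is a rotation about the carbon-nitrogen bond of a tertiary amide. At the moving part the two drawings are alike: a carbonyl carbon bears its oxygen, and a ring nitrogen bears two methylene carbons, C2 and C5 in molecule A, C9 and C13 in molecule B. They differ in the third neighbour of the carbonyl carbon, an aromatic indole carbon against an alkene carbon, and in the ring around the nitrogen, a diazepane against a piperazine. OrbMol v2, a neural network potential, gave the numbers. Before the turn C2 of molecule A stands on the side of O4, and after the turn C5 does. The torsion angle O4-C6-N7-C2 of molecule A goes from about 0° before the turn to 66° at the saddle point and to about 145° after the turn. At the saddle point C6-N7 of molecule A comes to 1.45 Å; it is 1.38 Å before the turn and 1.38 Å after the turn. At the saddle point the angle sum at N7 of molecule A comes to about 335°; it is 354° before the turn and 352° after the turn. A turn about C6-C1 of molecule A comes with the motion. The tilt about C6-C1, counted from flat, of molecule A reads about 15° at the saddle point, against about 40° before the turn and about 40° after the turn. Gas-phase electronic energy is meant, and barriers count from the starting form. The energy profile has a saddle point 11.2 kcal/mol above the start for molecule A. Each barrier comes from one starting conformer only. The end of molecule A lies 2.9 kcal/mol above the start. Before the turn C13 of molecule B stands on the side of O8, and after the turn C9 does. The drawing makes C13 and C9 of molecule B equivalent: the two ends differ only in how the rest is folded. C12-N11 of molecule B goes from 1.37 Å before the turn to 1.43 Å at the saddle point and to 1.36 Å after the turn. C12-C10 of molecule B turns as well on the way. The second path demands a climb of 16.6 kcal/mol to the saddle point for molecule B. The step of molecule B ends 2.1 kcal/mol above its start. From molecule A to molecule B the barrier goes up by 5.4 kcal/mol. The acyl group of molecule A ends in a fused indole, and that of molecule B in an alkene chain leading to a nitrofuran. These are different molecules, so a gap in barrier need not come from the axis alone. Both rings and both acyl groups stay intact along each path. In each molecule one way over the top was computed, and more may exist. All energies and distances above come from that one calculation of each path. The potential learned from ωB97M-V/def2-TZVPD.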